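`CC(=O)O[C:2]1=[CH:3][C@H:9](C)[S:6](=O)(=O)[CH2:1]1`

Which groups sit on or next to the reacting atoms? C2 carries an acetoxy group through its ester oxygen, C9 carries a methyl group and one hydrogen, and S6 carries two oxo oxygens. C3 carries one hydrogen and C1 carries two. The reaction as drawn is `CC(=O)O[C:2]1=[CH:3][C@H:9](C)[S:6](=O)(=O)[CH2:1]1>>CC(=O)O[C:2](/[CH:3]=[CH:9]/C)=[CH2:1].O=[S:6]=O`. As drawn, from left to right, this step is a cheletropic loss of sulfur dioxide from a 3-sulfolene to a diene.

What does the reactant's ring look like? It is a five-membered ring of four carbons and one sulfur. S6 is joined to C1 and to C9, C1 is joined to C2, and C3 links C2 to C9. The ring's one carbon-carbon double bond lies between C2 and C3, so the sulfur stands between two saturated carbons: C1, a methylene, and C9, a stereocentre drawn with a defined configuration.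

Which bonds change? Two bonds break, C9-S6 and C1-S6. These are the two bonds that tie the sulfur to carbon, so S6 departs with its two oxygens as sulfur dioxide. C9-C3 rises to a double bond. C2-C1 rises to a double bond. C3-C2 drops to a single bond.

What is new in the organic product? The ring is gone, and the four carbons C1, C2, C3 and C9 now form an open diene. C1 is a terminal methylene. C2 bears the acetoxy group at an inner position of the diene. C9 is a stereocentre no longer: it bears the methyl group and one hydrogen on a double bond drawn trans.

The geometries come from B3LYP-D3(BJ)/def2-SVP; the barriers, electronic energies in the gas phase, count from the reactant at its lowest located minimum. 19.2 kcal/mol at B3LYP-D3(BJ)/def2-SVP, 22.9 kcal/mol at B3LYP-D3(BJ)/def2-TZVP: this step's barrier moves by +3.7 kcal/mol between the two. The class's own record, 477 steps computed alike: a median move of +5.2 kcal/mol, eight of ten from +3.7 kcal/mol to +6.3 kcal/mol: this step lies at the lower edge of that span. For a next step of this class computed alike: add the class's median to the barrier at B3LYP-D3(BJ)/def2-SVP and allow for 1.5 kcal/mol: so near the sum came to the barrier at B3LYP-D3(BJ)/def2-TZVP in eight of ten or more of these steps. On this step itself 19.2 kcal/mol with the median added gives 24.4 kcal/mol, 1.5 kcal/mol from the 22.9 kcal/mol at B3LYP-D3(BJ)/def2-TZVP: within that allowance. B3LYP-D3(BJ)/def2-TZVP puts this step's barrier too low: on the same geometries ωB97M-V/def2-TZVP gives 32.3 kcal/mol.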